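Two molecules meet in `CC(=O)[C:4]#[N+:1][S-:3].CO[C@H](C)[CH:5]=[O:2]>>CO[C@H](C)[C@H:5]1[C:4](C(C)=O)=[N:1][S:3][O:2]1`. On the left, C4 carries an acetyl group and is drawn triple-bonded to N1, and N1 in turn is bonded to S3. N1 bears a formal positive charge and S3 a formal negative one. In the second molecule, C5 is an aldehyde carbon: it holds one hydrogen, a double bond to O2 and a neighbouring stereocentre that carries a methoxy group and a methyl group.

What has to change? Two bonds form, C4-C5 and S3-O2. C5-O2 drops to a single bond. C4-N1 is drawn triple on the left and double on the right. The product holds a five-membered ring of two carbons, a nitrogen, a sulfur and an oxygen, with the acetyl group still in place on C4, and its drawing has no formal charges. C5 is now a stereocentre too.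

The step drawn here, read from left to right, is a 1,3-dipolar cycloaddition of a nitrile sulfide to a carbonyl group. This way round is one of two ways in which these two partners could add; calculation alone does not settle which way such partners take in an experiment.

The saddle point and the minima on both sides were optimised at B3LYP-D3(BJ)/def2-SVP, and every other level here is a single point on those geometries. Two questions stay open. How high is the barrier at the geometry's own level? And what does each single point make of it?

Unless something else is named, barriers are counted from the separated molecules and given in electronic energy, in the gas phase, at B3LYP-D3(BJ)/def2-SVP. For the climb from the two molecules to the saddle point, the optimised structures give a barrier of 6.0 kcal/mol at B3LYP-D3(BJ)/def2-SVP in the gas phase, in electronic energy, above the separated molecules.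

Now the single points, one functional after another. The opening one comes to a barrier of 11.3 kcal/mol at M06-2X/6-311+G(d,p)//B3LYP-D3(BJ)/def2-SVP in the gas phase, in electronic energy, above the separated molecules. Next stands a barrier of 8.7 kcal/mol at PBE0-D3(BJ)/def2-TZVP//B3LYP-D3(BJ)/def2-SVP in the gas phase, in electronic energy, above the separated molecules. The remaining two share a functional and differ in basis set. One of this pair gives a barrier of 12.3 kcal/mol at ωB97X-D/6-311+G(d,p)//B3LYP-D3(BJ)/def2-SVP in the gas phase, in electronic energy, above the separated molecules. Its partner arrives at a barrier of 13.7 kcal/mol at ωB97X-D/def2-TZVP//B3LYP-D3(BJ)/def2-SVP in the gas phase, in electronic energy, above the separated molecules.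

What about the two ends of the path? The optimised minima give a -24.3 kcal/mol reaction energy at B3LYP-D3(BJ)/def2-SVP in the gas phase, in electronic energy, between the separate, relaxed molecules of the two sides. In the same order of levels, the single points begin with a -27.0 kcal/mol reaction energy at M06-2X/6-311+G(d,p)//B3LYP-D3(BJ)/def2-SVP in the gas phase, in electronic energy, between the separate, relaxed molecules of the two sides. Then comes a -33.2 kcal/mol reaction energy at PBE0-D3(BJ)/def2-TZVP//B3LYP-D3(BJ)/def2-SVP in the gas phase, in electronic energy, between the separate, relaxed molecules of the two sides. The pair with the shared functional opens with a -25.3 kcal/mol reaction energy at ωB97X-D/6-311+G(d,p)//B3LYP-D3(BJ)/def2-SVP in the gas phase, in electronic energy, between the separate, relaxed molecules of the two sides. Its second member gives a -29.8 kcal/mol reaction energy at ωB97X-D/def2-TZVP//B3LYP-D3(BJ)/def2-SVP in the gas phase, in electronic energy, between the separate, relaxed molecules of the two sides.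

How far does each barrier stand from the one at the geometry's own level? The order of levels stays as it was. For the opening single point, set against B3LYP-D3(BJ)/def2-SVP, M06-2X/6-311+G(d,p)//B3LYP-D3(BJ)/def2-SVP raises the barrier, counted from the separated molecules, by 5.3 kcal/mol; both barriers are in electronic energy in the gas phase. For the next one, set against B3LYP-D3(BJ)/def2-SVP, PBE0-D3(BJ)/def2-TZVP//B3LYP-D3(BJ)/def2-SVP raises the barrier, counted from the separated molecules, by 2.7 kcal/mol; both barriers are in electronic energy in the gas phase. Within the pair, set against B3LYP-D3(BJ)/def2-SVP, ωB97X-D/6-311+G(d,p)//B3LYP-D3(BJ)/def2-SVP raises the barrier, counted from the separated molecules, by 6.3 kcal/mol; both barriers are in electronic energy in the gas phase. And for its partner, set against B3LYP-D3(BJ)/def2-SVP, ωB97X-D/def2-TZVP//B3LYP-D3(BJ)/def2-SVP raises the barrier, counted from the separated molecules, by 7.7 kcal/mol; both barriers are in electronic energy in the gas phase.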